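Notes for later: one step, one path. At the reactant end sits `CC(=O)N(C)[CH2:9][C:8](=O)[N:5]=[N+:4]=[N-:1]`. Reading along the chain: an amide nitrogen carrying an acetyl group and a methyl group, then the methylene carbon C9, then the carbonyl carbon C8 with its oxygen, then the azide group N5, N4, N1. C9 is bonded to C8 and to the amide nitrogen, and N5 is bonded to C8 and to N4. In the azide group, N4 has the formal plus charge and N1 the formal minus charge.

One product is `CC(=O)N(C)[CH2:9][N:5]=[C:8]=O`: there C9 is bonded to N5, and N5 is doubly bonded to C8, which keeps its oxygen. The other product is `[N:4]#[N:1]`, built from N4 and N1 alone.

As drawn, from left to right, this step is a Curtius rearrangement.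

Comparing the two ends gives what has to change. C9-N5 forms. C9-C8 breaks. N5-N4 breaks. C8-N5 rises to a double bond. N4-N1 is drawn double on one side and triple on the other. That makes one new bond and two lost ones, and C9 is the atom that changes partner: it gives up C8 and takes N5. The acetyl group, the methyl group and the amide nitrogen stay as drawn.

Open questions, then. Where on the path does the transition state lie? How high is it? Do N5-N4, C9-C8 and C9-N5 change together, or one after the other?

Conventions for all that comes: barriers are counted from the minimum at the reactant end of the path; unless something else is named they are given in electronic energy, in the gas phase, at B3LYP-D3(BJ)/def2-SVP. The bond orders are of Wiberg's kind, in the IAO basis.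

Three distances to keep an eye on from here: the gap across which C9-N5 forms, and the two bonds C9-C8 and N5-N4. At 1% of the stretch of the path in which the bonds change the electronic energy at B3LYP-D3(BJ)/def2-SVP in the gas phase is 14.9 kcal/mol above the minimum at the reactant end of the path, with C9-N5 at 2.41 Å (bond order 0.02), C9-C8 at 1.56 Å (0.92), N5-N4 at 1.39 Å (1.24).

Now the saddle point, the top of the climb. Here the things to look at are where it stands in the stretch and how high it is. The transition state lies at 20% of the stretch of the path in which the bonds change, and judged by how far the bond changes have come, the transition state is early. The climb comes out as a barrier of 33.5 kcal/mol in electronic energy above the minimum at the reactant end of the path at B3LYP-D3(BJ)/def2-SVP in the gas phase. Right beside it stands a barrier of 28.4 kcal/mol in electronic energy above the minimum at the reactant end of the path at ωB97M-V/def2-TZVP//B3LYP-D3(BJ)/def2-SVP in the gas phase.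

What shape does the path have? The path has a single stage. And the sequence of the bonds? Along the path N5-N4 changes before C9-N5, and along the path C9-C8 lags behind N5-N4.

Next, go on to the part of the stretch where C9 is the atom to watch: its distance to N5 set against its distance to C8, with N5-N4 kept in view for the departing pair N4 and N1. At 77% of the stretch of the path in which the bonds change the electronic energy at B3LYP-D3(BJ)/def2-SVP in the gas phase is 16.2 kcal/mol below the minimum at the reactant end of the path, with C9-N5 at 1.73 Å (bond order 0.69), C9-C8 at 2.09 Å (0.11), N5-N4 at 2.62 Å (0.01). The point at 77% of that stretch is not the path's end: its energy stands 32.3 kcal/mol above the minimum at the product end of the path. For the step as a whole the calculation finds a reaction energy in electronic energy between the minima at the two ends of the path at B3LYP-D3(BJ)/def2-SVP in the gas phase that comes to -48.5 kcal/mol. For steps of this kind the more reliable ωB97M-V/def2-TZVP puts the reaction energy about 8 kcal/mol lower than B3LYP-D3(BJ)/def2-SVP does, which would make it about -56 kcal/mol for this step.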